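Look at what sits on the reacting atoms in `CC(C)/[CH:2]=[S+:4]/[O-:7].C[C:8](C(F)(F)F)=[CH2:3]>>CC(C)[C@@H:2]1[S:4][O:7][C@@:8](C)(C(F)(F)F)[CH2:3]1`. In the sulfur-bearing partner, C2 carries an isopropyl group and one hydrogen and is double-bonded to S4, which bears the formal plus charge; O7, with the formal minus charge, is attached to S4. In the alkene, C3 is an unsubstituted methylene end, while C8 carries a methyl group and a trifluoromethyl group. As drawn, from left to right, this step is a 1,3-dipolar cycloaddition of a sulfine (a thiocarbonyl oxide) to an alkene.

What has to change? Two bonds form, C2-C3 and O7-C8, and C2-S4 and C3-C8 each drop to a single bond. Count around the product ring and you get five atoms: C2, C3, C8, O7 and S4. The saddle point of this step is endo, and at it the reacting atoms form a ring of five atoms. Endo and exo go by the alkene's methyl group here, and not by its trifluoromethyl group.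

What number belongs to that saddle point? From which starting point is it counted? And does it stay put when the level of theory changes?

Let us fix the terms before any energy: what follows is electronic energy at ωB97M-V/def2-TZVP on geometries from B3LYP-D3(BJ)/def2-SVP in the gas phase wherever nothing else is named, with each barrier counted from the separated molecules. How high is the saddle point, then? The calculation places it at a barrier of 18.1 kcal/mol in electronic energy above the separated molecules at ωB97M-V/def2-TZVP//B3LYP-D3(BJ)/def2-SVP in the gas phase.

Now for the starting point. Two molecules drawn apart are one zero. Is there another? Start from the complex of the two partners and you face a barrier of 22.7 kcal/mol in electronic energy above the complex of the two partners at ωB97M-V/def2-TZVP//B3LYP-D3(BJ)/def2-SVP in the gas phase. How far apart do the two zeros lie? Take the geometry's own level for that question. Counted from the complex of the two partners the barrier in electronic energy at B3LYP-D3(BJ)/def2-SVP in the gas phase is 8.3 kcal/mol higher than counted from the separated molecules. Keep basis-set superposition in mind: with a double-zeta basis, partners that sit close use each other's basis functions, so the complex and the saddle point both come out a few kcal/mol too low relative to the separated molecules.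

Now leave the geometries alone and change only the level. What does each one give? On the geometries optimised at B3LYP-D3(BJ)/def2-SVP, the saddle point's and those of the minima on both sides, the barrier in electronic energy above the separated molecules in the gas phase comes to 6.9 kcal/mol at B3LYP-D3(BJ)/def2-SVP, 11.9 kcal/mol at M06-2X/6-311+G(d,p), 15.4 kcal/mol at PBE0-D3(BJ)/def2-TZVP and 18.1 kcal/mol at ωB97M-V/def2-TZVP. How far does each shift from the geometry's own level? Set against B3LYP-D3(BJ)/def2-SVP, M06-2X/6-311+G(d,p)//B3LYP-D3(BJ)/def2-SVP raises the barrier, counted from the separated molecules, by 5.0 kcal/mol, both in electronic energy in the gas phase. Likewise, set against B3LYP-D3(BJ)/def2-SVP, PBE0-D3(BJ)/def2-TZVP//B3LYP-D3(BJ)/def2-SVP raises the barrier, counted from the separated molecules, by 8.5 kcal/mol, both in electronic energy in the gas phase.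

Where does the step lead? The path closes with a reaction energy in electronic energy between the minima at the two ends of the path at B3LYP-D3(BJ)/def2-SVP in the gas phase that comes to -36.9 kcal/mol. The same path shows a reaction energy in electronic energy between the minima at the two ends of the path at ωB97M-V/def2-TZVP//B3LYP-D3(BJ)/def2-SVP in the gas phase that comes to -31.6 kcal/mol.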